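In `O=C1CC[N+:6](=[CH2:3])[N-:1]1.C[C:9]#[C:5]c1ccccn1>>C[C:9]1=[C:5](c2ccccn2)[CH2:3][N:6]2CCC(=O)[N:1]21` the bonds I have to make are C3-C5 and N1-C9. Two other bonds give up order on the way: C3-N6 drops to a single bond, and C5-C9 goes from the triple bond of the alkyne to the double bond of the product. C3 is the methylene carbon on N6, N1 is the ring nitrogen next to the carbonyl, C5 carries the pyridine ring and C9 carries the methyl group. The two ring nitrogens stay joined throughout.

The step drawn here, read from left to right, is a 1,3-dipolar cycloaddition of an azomethine imine to an alkyne.

What I want from a computed result is one number for how hard this step is. But which number? Which kind of energy goes in, and where does the count start?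

Unless the sentence names something else, read every energy as electronic energy at ωB97M-V/def2-TZVP on geometries from B3LYP-D3(BJ)/def2-SVP in the gas phase and every barrier as measured from the separated molecules. On that footing the step faces a barrier of 6.5 kcal/mol in electronic energy above the separated molecules at ωB97M-V/def2-TZVP//B3LYP-D3(BJ)/def2-SVP in the gas phase.

Now the other kinds of energy, one at a time. Next in line comes a barrier of 7.8 kcal/mol in electronic energy with zero-point energy above the separated molecules at ωB97M-V/def2-TZVP//B3LYP-D3(BJ)/def2-SVP in the gas phase. The enthalpy of activation is the enthalpy difference between the transition state and the starting point of the count. For this step the calculation has a barrier of 7.3 kcal/mol in enthalpy above the separated molecules at ωB97M-V/def2-TZVP//B3LYP-D3(BJ)/def2-SVP in the gas phase.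

Free energy is the next kind to look at, and here the step comes out with a barrier of 21.5 kcal/mol in free energy (harmonic, 1 atm) above the separated molecules at ωB97M-V/def2-TZVP//B3LYP-D3(BJ)/def2-SVP in the gas phase. With the low modes handled separately, the value is a barrier of 21.9 kcal/mol in free energy (low modes after Grimme, 1 atm) above the separated molecules at ωB97M-V/def2-TZVP//B3LYP-D3(BJ)/def2-SVP in the gas phase. The standard state is the last thing to change. The harmonic route then arrives at a barrier of 19.6 kcal/mol in free energy (harmonic, 1 M) above the separated molecules at ωB97M-V/def2-TZVP//B3LYP-D3(BJ)/def2-SVP in the gas phase, and the low-mode route at a barrier of 20.0 kcal/mol in free energy (low modes after Grimme, 1 M) above the separated molecules at ωB97M-V/def2-TZVP//B3LYP-D3(BJ)/def2-SVP in the gas phase.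

All of these start from the separated molecules. The two partners can also sit together as a complex, the minimum at the reactant end of the path, and that gives a second place to start. Taking that zero, the saddle point stands at a barrier of 18.4 kcal/mol in electronic energy above the complex of the two partners at ωB97M-V/def2-TZVP//B3LYP-D3(BJ)/def2-SVP in the gas phase. Enthalpy from that start comes to a barrier of 17.6 kcal/mol in enthalpy above the complex of the two partners at ωB97M-V/def2-TZVP//B3LYP-D3(BJ)/def2-SVP in the gas phase. For free energy the same start gives a barrier of 20.1 kcal/mol in free energy (harmonic, 1 atm) above the complex of the two partners at ωB97M-V/def2-TZVP//B3LYP-D3(BJ)/def2-SVP in the gas phase, and with the low modes handled separately a barrier of 19.5 kcal/mol in free energy (low modes after Grimme, 1 atm) above the complex of the two partners at ωB97M-V/def2-TZVP//B3LYP-D3(BJ)/def2-SVP in the gas phase.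

How far apart do the two zeros lie? Counted from the complex of the two partners the barrier in electronic energy at B3LYP-D3(BJ)/def2-SVP in the gas phase is 15.2 kcal/mol higher than counted from the separated molecules. Keep basis-set superposition in mind: with a double-zeta basis, partners that sit close use each other's basis functions, so the complex and the saddle point both come out a few kcal/mol too low relative to the separated molecules.

Where does the step lead?

The step has a reaction energy that comes to -49.7 kcal/mol in electronic energy between the minima at the two ends of the path at B3LYP-D3(BJ)/def2-SVP in the gas phase.

It also has a reaction energy that comes to -50.0 kcal/mol in electronic energy between the minima at the two ends of the path at ωB97M-V/def2-TZVP//B3LYP-D3(BJ)/def2-SVP in the gas phase.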